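In `[H]/N=[C:4](\C(N)=O)[OH:5].C=[C:8]=[NH:7]>>[H]/N=[C:4](\C(N)=O)[NH:7][C:8](=C)[OH:5]`, N7-C4 and C8-O5 have to be made and C4-O5 has to be broken: how high is the barrier of such a step, and what margin should I keep when I estimate the next one?

This step is classed by the bonds that change in it: a carbon-nitrogen bond forms, a carbon-oxygen bond forms, a carbon-oxygen bond breaks and a carbon-nitrogen double bond becomes a single bond; the other members are steps that start from two molecules, taken from a public data set and computed anew, that share this pattern. For the class it counts which bonds change and which of them share an atom, nothing else in the molecules; no member has more than 10 non-hydrogen atoms.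

Let us look at the two molecules, which are both drawn neutral. Start with `[H]/N=[C:4](/[OH:5])C(N)=O`. Its atom C4 has a double bond to a nitrogen that bears one hydrogen, a single bond to the hydroxyl oxygen O5, and a single bond to the carbonyl carbon of a primary amide group. The partner, `C=[C:8]=[NH:7]`, is a chain of three heavy atoms. Its middle atom C8 has a double bond to a methylene end on one side and a double bond to N7 on the other, and N7 bears one hydrogen. In this step N7 takes the place of O5 on C4, and O5, with its hydrogen, becomes bonded to C8. N7-C8 drops to a single bond. At the saddle point the reacting atoms N7, C4, O5 and C8 form a ring of four atoms. In the product `[H]/N=[C:4](/[NH:7][C:8](=C)[OH:5])C(N)=O`, N7 is the link between C4 and C8, and C8 now bears the hydroxyl group.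

Both barriers count from the separated molecules, at B3LYP-D3(BJ)/def2-SVP, with geometries and harmonic frequencies of that level, as ideal gases at 298.15 K and 1 atm each; in this class two molecules meet at the saddle point. A Gibbs free energy of activation adds to the electronic barrier the changes in zero-point energy, thermal enthalpy and, times minus the temperature, entropy. In electronic energy the barrier is 57.3 kcal/mol, in free energy 69.7 kcal/mol: this step's correction comes to +12.4 kcal/mol. Taken alone the entropy term amounts to +12.7 kcal/mol; joining two freely moving molecules into one unit at the saddle point trades translation and rotation for vibration. Among 65 steps of this class the correction runs from +10.7 kcal/mol to +14.0 kcal/mol in four cases of five, with +12.3 kcal/mol as its median; the step told here lies inside that range. An estimate for a further step of the class: its electronic barrier and 12.3 kcal/mol on top, give or take 1.7 kcal/mol; at least four counted steps in five bear that out. On this step the rule predicts 69.6 kcal/mol, the calculation finds 69.7 kcal/mol, 0.1 kcal/mol away, inside the margin.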